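Look at what sits on the two reacting atoms in `Fc1ccccc1C1([S@H+:2][SiH2-:7])CC1>>Fc1ccccc1C1([S:2][SiH3:7])CC1`. As drawn, from left to right, this step is a shift of a hydrogen from sulfur to silicon in the Lewis adduct of a silylene with a single thiol molecule, the second half of the insertion into the S-H bond, computed in the gas phase. In the reactant, S2 carries a formal positive charge and three bonds: to H2, to Si7 and to a carbon of a cyclopropane ring. That ring carbon bears, besides S2 and its two ring neighbours, a phenyl ring with a fluorine on the carbon next to the point of attachment. Si7 carries a formal negative charge, and its other two bonds go to hydrogens. H2 is the atom that changes partners: the S2-H2 bond breaks and the Si7-H2 bond forms. In the product, both formal charges are gone. S2 is a neutral sulfur with two bonds, one to the ring carbon and one to Si7, and Si7 now bears three hydrogens, the former H2 among them.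

Electronic energies in the gas phase, barriers from the reactant at its lowest located minimum; both levels on geometries from B3LYP-D3(BJ)/def2-SVP. Between M06-2X/def2-TZVP and ωB97M-V/def2-TZVP this step's barrier moves by +1.3 kcal/mol: from 19.6 kcal/mol to 20.9 kcal/mol. The median move among 141 steps of its class computed alike is +1.0 kcal/mol; eight of ten of those steps lie between +0.7 kcal/mol and +1.3 kcal/mol: this step lies at the upper edge of that span. Take what M06-2X/def2-TZVP gives for the barrier of a next step computed alike, add the class's median, and the result estimates the ωB97M-V/def2-TZVP barrier within an allowance of 0.3 kcal/mol: in the class itself that held for eight of ten or more of the steps. The bare distance between this step's two barriers is 1.3 kcal/mol; the median puts the sum at 20.6 kcal/mol, a distance of 0.3 kcal/mol: within the allowance. This step is itself among the 141 steps counted.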